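In `C[N:2]=[C:6]=[NH:7].O=[C:5]=[O:9]>>C[n:2]1[c:5](=O)[o:9][n:7][cH:6]1`, a methyl group sits on N2 and H7 sits on N7. C6, between the two nitrogens, carries no hydrogen. Carbon dioxide brings C5 with O9 on it. On the right of the arrow, the former H7 sits on C6 and the methyl group sits on N2 as before.

Three bonds form: C6-H7, O9-N7 and N2-C5. N7-H7 breaks, and C5-O9 and N2-C6 each drop to a single bond. The drawn product holds a ring of five atoms.

What would one expect from these structures alone? The forecaster reasoned that H7 had to leave N7 for C6 so that the two nitrogens could bind C5 and O9. The forecaster judged N2 the more nucleophilic end and C5 strongly electrophilic. It expected N2-C5 to form before O9-N7. It thought the oxygen-to-nitrogen bond weak and late by nature. The forecaster argued that carbon dioxide should be a poor partner in cycloadditions. It reasoned that bending the cumulene and pulling H7 off N7 should add to the barrier. It expected a central transition state, with the hydrogen shift and N2-C5 partly made there. It reasoned that the two bond-forming events should lie apart along one descent. The forecaster concluded that the path should run in two stages through one transition state.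

Now to the calculation: barriers are counted from the complex of the two partners; unless something else is named they are given in electronic energy, in the gas phase, at B3LYP-D3(BJ)/def2-SVP. The bond orders are of Wiberg's kind, in the IAO basis.

Where does H7 stand between N7 and C6 at the opening of the stretch? 3% into the stretch of the path in which the bonds change, the electronic energy at B3LYP-D3(BJ)/def2-SVP in the gas phase stands at 41.3 kcal/mol above the complex of the two partners; C6-H7 is 1.56 Å long (bond order 0.08), O9-N7 is 2.41 Å long (0.01), N2-C5 is 2.19 Å long (0.10), N7-H7 is 1.07 Å long (0.79).

Where does the transition state lie? The transition state lies at 33% of the stretch of the path in which the bonds change.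

How high is that point? On the same geometry, the calculation gives a barrier in electronic energy above the complex of the two partners at ωB97M-V/def2-TZVP//B3LYP-D3(BJ)/def2-SVP in the gas phase that comes to 86.2 kcal/mol. The path itself carries a barrier in electronic energy above the complex of the two partners at B3LYP-D3(BJ)/def2-SVP in the gas phase that comes to 83.0 kcal/mol. The blind forecast of 43.0 kcal/mol for the barrier in electronic energy above the complex of the two partners at B3LYP-D3(BJ)/def2-SVP in the gas phase was 40.0 kcal/mol too low.

How do C6-H7, N7-H7, N2-C5 and O9-N7 stand at that point? 33% into the stretch of the path in which the bonds change, the electronic energy at B3LYP-D3(BJ)/def2-SVP in the gas phase stands at 83.0 kcal/mol above the complex of the two partners; C6-H7 is 1.16 Å long (bond order 0.68), O9-N7 is 2.25 Å long (0.20), N2-C5 is 2.04 Å long (0.28), N7-H7 is 1.65 Å long (0.18). The point at 33% of that stretch is not the path's end: its energy stands 62.0 kcal/mol above the minimum at the product end of the path. The step carries a reaction energy in electronic energy between the minima at the two ends of the path at B3LYP-D3(BJ)/def2-SVP in the gas phase that comes to 21.0 kcal/mol.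

Do the bonds change together or one after the other? Along the path N2-C5 lags behind N7-H7. In the same way, along the path C6-H7 changes before O9-N7. For the two bonds at H7, N7-H7 reaches half of its change at 19% of the stretch of the path in which the bonds change, and C6-H7 reaches half of its change at 22% of that stretch. For the two ring bonds, N2-C5 reaches half of its change at 54% of that stretch, and O9-N7 reaches half of its change at 54% of that stretch. As for N2-C5 and O9-N7, the blind forecast that N2-C5 would change before O9-N7 along the path stays open: the calculation does not settle it. The forecast that the path would run in two stages does not hold: along the path the bonds change in one stage.

And the place of the transition state among the bond changes? The blind forecast that the transition state would be central holds: the four forming and breaking bonds have made 49% of their change in bond order at the transition state, on average: by that measure (under 40% early, over 60% late) it is central; where it lies on the way, in per cent of the stretch, is another measure.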